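What does the step `Br[c:8]1[cH:2][cH:9]o[cH:1]1.CC[C:5](C)=[S:6]>>CC[C@:5]1(C)[C@@H:1]2O[C@@H:9]([CH:2]=[C:8]2Br)[S:6]1` ask of its two molecules, and how high is the climb?

Let us begin with the frontier orbitals, and for these the two molecules need names: partner A is `Br[c:8]1[cH:2][cH:9]o[cH:1]1`, which bears C1, C2, C8 and C9, and partner B is `CC[C:5](C)=[S:6]`, which bears C5 and S6. The frontier levels on one side are the HOMO of partner A at -6.5 eV at B3LYP-D3(BJ)/def2-SVP and the LUMO of partner A at -0.2 eV at B3LYP-D3(BJ)/def2-SVP. Those on the other side are the HOMO of partner B at -5.8 eV at B3LYP-D3(BJ)/def2-SVP and the LUMO of partner B at -1.9 eV at B3LYP-D3(BJ)/def2-SVP. A filled orbital of one molecule can meet the empty orbital of the other in two ways, and which way has the narrower gap? The gap from the HOMO of partner B to the LUMO of partner A at B3LYP-D3(BJ)/def2-SVP, 5.6 eV, is larger than the gap from the HOMO of partner A to the LUMO of partner B at B3LYP-D3(BJ)/def2-SVP, 4.6 eV.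

Keep that in mind while we read the drawing. The step drawn here, read from left to right, is a hetero-Diels-Alder reaction of a diene with a thiocarbonyl compound. Partner A is a ring of five atoms: C1, C8, C2, C9 and the oxygen. The bromine sits on C8, right beside C1, while C9 carries only hydrogen and lies on the far side of the oxygen. In partner B, C5 bears a methyl and an ethyl group and is doubly bonded to S6. Two bonds form, C1-C5 and C9-S6. In the drawn product, C5-S6 has dropped to a single bond, and C8-C2 has risen to a double bond that still carries the bromine. Three questions are now open. How far has each bond come at the transition state? Which partner gives up electrons? What does it cost to bend each partner into shape?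

Take the geometry. The transition state here is exo, and its reacting atoms form a ring of six atoms. The optimised structure has lengths of 2.08 Å for C1-C5 and 2.47 Å for C9-S6 at the transition state. To follow the bonds we need a yardstick: bond orders are Wiberg bond orders in the IAO basis and charges are IAO charges, at B3LYP-D3(BJ)/def2-SVP. On that yardstick, C1-C5 has covered 49% of the way to its product bond order at the transition state, and C9-S6 has covered 39% of the way to its product bond order. Inside the old ring the calculation shows C8-C2 with a bond order of 1.50, C1-C8 with a bond order of 1.26 and C2-C9 with a bond order of 1.31. The sulfur end of partner B has C5-S6 with a bond order of 1.38. Where does this point lie between the two ends? This is a central transition state. Is there any pause along the way? The path has a single stage, with a synchronicity of 0.88 at the transition state.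

Now the electrons. Partner A has given up 0.18 e of charge at the transition state, and partner B has taken up 0.18 e of charge at the transition state.

Then the energy. Here the level is ωB97M-V/def2-TZVP//B3LYP-D3(BJ)/def2-SVP in the gas phase, energies are told in electronic energy and a barrier is measured from the separated molecules, save where something else is named. For the climb itself, the calculation arrives at a 12.2 kcal/mol barrier at ωB97M-V/def2-TZVP//B3LYP-D3(BJ)/def2-SVP in the gas phase, in electronic energy, above the separated molecules. And the bending? The electronic distortion energy of partner B at B3LYP-D3(BJ)/def2-SVP in the gas phase, 12.6 kcal/mol, is smaller than that of partner A, 17.5 kcal/mol. The balance of bending and attraction comes out like this: the 17.5 kcal/mol of electronic energy to distort partner A, the 12.6 kcal/mol of electronic energy to distort partner B and the electronic interaction energy of -22.3 kcal/mol between them add up to the barrier of 7.8 kcal/mol in electronic energy above the separated molecules at B3LYP-D3(BJ)/def2-SVP in the gas phase. Where does the step end? The drawn product `CC[C@@]1(C)S[C@@H]2C=C(Br)[C@H]1O2` stands at a reaction energy of -14.3 kcal/mol at ωB97M-V/def2-TZVP//B3LYP-D3(BJ)/def2-SVP in the gas phase, in electronic energy, between the separate, relaxed molecules of the two sides.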